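Which bonds have to be made and which broken is read from the reaction as drawn: `O=c1o[cH:5][c:7](C(F)(F)F)[cH:2][cH:6]1.CCOC(=O)[C:3]#[CH:8]>>CCOC(=O)[C:3]1=[CH:8][C@H:6]2C(=O)O[C@@H:5]1[C:7](C(F)(F)F)=[CH:2]2`. The step drawn here, read from left to right, is a Diels-Alder reaction of a 2-pyrone with an alkyne. Two bonds are made, C6-C8 and C5-C3, and the drawing has none that breaks.

The pyrone `O=c1[cH:6][cH:2][c:7](C(F)(F)F)[cH:5]o1` is a six-membered lactone ring. C5 is bonded to the ring oxygen and carries a hydrogen, while C6 is bonded to the carbonyl carbon and also carries a hydrogen. Between them stand C7, which bears the trifluoromethyl group, and C2, which bears a hydrogen. Written with localised bonds, this ring has double bonds at C7-C5 and C6-C2 and a single bond at C2-C7. The alkyne `[CH:8]#[C:3]C(=O)OCC` holds the triple bond C8-C3: C3 bears the ethyl ester group, and C8 is the terminal carbon with its hydrogen.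

The product `CCOC(=O)[C:3]1=[CH:8][C@@H:6]2[CH:2]=[C:7](C(F)(F)F)[C@H:5]1OC2=O` is a bridged bicyclic lactone with C5 and C6 as its bridgeheads. C5 now holds its hydrogen, the ring oxygen, C7 and C3; C6 holds its hydrogen, the carbonyl carbon, C2 and C8. The bridgeheads are linked through C3 and C8, through C7 and C2, and through the ring oxygen and the carbonyl carbon. C7-C5 drops to a single bond, C6-C2 drops to a single bond, and C2-C7 rises to a double bond. C8-C3 drops to a double bond. The trifluoromethyl group on C7 and the ester group on C3 each stand on one of these double bonds. The drawing gives C5 and C6 defined configurations.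

By reaction energy is meant the difference between the separate, relaxed molecules of the two sides; both levels are run on one set of geometries, from B3LYP-D3(BJ)/def2-SVP; electronic energies in the gas phase are used throughout. At M06-2X/def2-TZVP this step's reaction energy is -42.2 kcal/mol; at ωB97M-V/def2-TZVP it is -47.0 kcal/mol: a shift of -4.8 kcal/mol. Among the 389 steps counted for this class, the shift has its median at -4.9 kcal/mol; -5.9 kcal/mol to -4.3 kcal/mol holds eight of ten; this step is among those counted and lies inside that span. For a further step of this class, its reaction energy at M06-2X/def2-TZVP less 4.9 kcal/mol stands for the one at ωB97M-V/def2-TZVP, with a margin of 1.0 kcal/mol, as far as that span reaches from the median; the margin is on the shift between the two levels alone, not on how accurate either level is. For this step the rule yields -42.2 kcal/mol less 4.9 kcal/mol, that is -47.1 kcal/mol; the calculation at ωB97M-V/def2-TZVP has -47.0 kcal/mol, a gap of 0.1 kcal/mol, inside the margin.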